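Two groups sit beside the reacting atoms in `C1CC1[C:1]([CH:3]=[CH2:2])=[CH2:5].FC[CH:8]=[O:6]>>FC[C@@H:8]1[CH2:5][C:1](C2CC2)=[CH:3][CH2:2][O:6]1`: a cyclopropyl group on C1, next to the methylene end C5, and a fluoromethyl group on the aldehyde carbon C8. The step drawn here, read from left to right, is a hetero-Diels-Alder reaction of a diene with a heterodienophile. Two bonds form, C5-C8 and C2-O6, and the product carries a ring of six atoms. C1-C3 rises to a double bond; C5-C1 drops to a single bond, C3-C2 drops to a single bond and C8-O6 drops to a single bond. At the transition state the reacting atoms form a ring of six atoms, in the endo arrangement.

From these structures alone, what height and what energy release would one expect? The forecaster reasoned that the cyclopropyl group would raise the electron density of the diene and help C5 attack C8. The forecaster argued that the fluorine would make C8 more electrophilic. A polarised carbonyl should make the climb easier than a plain alkene would. The forecaster judged that an uncatalysed reaction of an unactivated aldehyde would still face a real climb. The forecaster reasoned that trading two pi bonds for two sigma bonds should release energy. The strong carbonyl pi bond was expected to make that release smaller than in all-carbon versions.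

Energies can now enter. Unless the sentence names something else, read every energy as electronic energy at ωB97M-V/def2-TZVP on geometries from B3LYP-D3(BJ)/def2-SVP in the gas phase and every barrier as measured from the separated molecules. The calculation finds a barrier of 18.9 kcal/mol at ωB97M-V/def2-TZVP//B3LYP-D3(BJ)/def2-SVP in the gas phase, in electronic energy, above the separated molecules. The blind forecast of 24.0 kcal/mol for the barrier in electronic energy above the separated molecules at ωB97M-V/def2-TZVP//B3LYP-D3(BJ)/def2-SVP in the gas phase turned out 5.1 kcal/mol too high.

That height belongs to one kind of energy, and the same saddle point can be described by others. Zero-point vibration enters next, with a barrier of 21.4 kcal/mol at ωB97M-V/def2-TZVP//B3LYP-D3(BJ)/def2-SVP in the gas phase, in electronic energy with zero-point energy, above the separated molecules. Enthalpy comes after it, with a barrier of 20.3 kcal/mol at ωB97M-V/def2-TZVP//B3LYP-D3(BJ)/def2-SVP in the gas phase, in enthalpy, above the separated molecules. Free energy brings a barrier of 34.9 kcal/mol at ωB97M-V/def2-TZVP//B3LYP-D3(BJ)/def2-SVP in the gas phase, in free energy (harmonic, 1 atm), above the separated molecules. The low modes after Grimme give a barrier of 35.2 kcal/mol at ωB97M-V/def2-TZVP//B3LYP-D3(BJ)/def2-SVP in the gas phase, in free energy (low modes after Grimme, 1 atm), above the separated molecules.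

The standard state names the reference pressure or concentration at which the free energy of each molecule is counted. Changing that reference gives a barrier of 33.0 kcal/mol at ωB97M-V/def2-TZVP//B3LYP-D3(BJ)/def2-SVP in the gas phase, in free energy (harmonic, 1 M), above the separated molecules. With the low modes after Grimme, the same reference gives a barrier of 33.3 kcal/mol at ωB97M-V/def2-TZVP//B3LYP-D3(BJ)/def2-SVP in the gas phase, in free energy (low modes after Grimme, 1 M), above the separated molecules.

There remains the question of where the count begins: at the separated molecules or at the complex that they form. From that complex the calculation gives a barrier of 22.4 kcal/mol at ωB97M-V/def2-TZVP//B3LYP-D3(BJ)/def2-SVP in the gas phase, in electronic energy, above the complex of the two partners. Its counterpart with the low modes is a barrier of 25.8 kcal/mol at ωB97M-V/def2-TZVP//B3LYP-D3(BJ)/def2-SVP in the gas phase, in free energy (low modes after Grimme, 1 atm), above the complex of the two partners.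

The path then leads to the product. The step has a -24.5 kcal/mol reaction energy at B3LYP-D3(BJ)/def2-SVP in the gas phase, in electronic energy, between the minima at the two ends of the path. The path shows a -25.8 kcal/mol reaction energy at ωB97M-V/def2-TZVP//B3LYP-D3(BJ)/def2-SVP in the gas phase, in electronic energy, between the minima at the two ends of the path. The reaction carries a -30.8 kcal/mol reaction energy at ωB97M-V/def2-TZVP//B3LYP-D3(BJ)/def2-SVP in the gas phase, in electronic energy, between the separate, relaxed molecules of the two sides. The blind forecast of -21.0 kcal/mol for the reaction energy in electronic energy between the separate, relaxed molecules of the two sides at ωB97M-V/def2-TZVP//B3LYP-D3(BJ)/def2-SVP in the gas phase turned out 9.8 kcal/mol too high.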